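How high is the barrier to motion in the oxygen-containing ring of this hydroxamic acid? The case turns on the following drawing: `S(=O)(N(CCC(C)C)[C@@H:1](C(NO)=O)[CH:7]1[CH2:2][CH2:5][O:3][CH2:4][CH2:6]1)(=O)c1cc2ccccc2cc1`. The ring runs C2-C5-O3-C4-C6-C7, and C7 is bonded back to C2. C7 carries C1, which bears the hydroxamic acid group and a sulfonamide nitrogen; that nitrogen holds a branched alkyl chain and a sulfonyl group on naphthalene. What happens here is a tetrahydropyran ring leaving its chair. In the chair, C1 on C7 is axial. The path starts from this chair, which need not be the lower one, and the ring sets out as a chair and finishes as a twist-boat. Both geometries and energies were produced by OrbMol v2 (a neural network potential).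

The forecaster began from a start that looked strained: the large, branched C1 pressed against the axial hydrogens on C4 and C5, and the shorter carbon-oxygen bonds seemed to draw those carbons inward, although O3 itself carries no axial hydrogen. Taking the unsubstituted oxygen ring as a baseline, the forecaster reasoned that the twist-boat let C1 swing to a pseudo-equatorial direction and released most of that strain, which stabilised the end relative to the start. The barrier was judged to come down too, but by less, as the substituent had only partly escaped at the transition state. Torsional strain around O3 also seemed lighter than in an all-carbon ring. The sulfonyl and hydroxamic groups, perhaps held by internal hydrogen bonds, lay outside the ring and were taken to follow passively, adding only noise. From these lines of reasoning the forecaster committed to a barrier somewhat under that of the unsubstituted ring.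

Values are gas-phase electronic energy, counted from the starting form, unless said otherwise. The path from the chair passes over a saddle point 9.5 kcal/mol above the start in electronic energy. The barrier rests on one starting conformer. On the barrier in electronic energy the forecaster gave 8.5 kcal/mol, which is 1.0 kcal/mol too low. The thermal correction gives 9.6 kcal/mol as the free energy of activation at 298 K (low modes treated after Grimme). The end lies 3.7 kcal/mol above the start in electronic energy, and the free energy of the step at 298 K comes to 3.3 kcal/mol. For the end minus the start in electronic energy the guess was 3.5 kcal/mol, 0.2 kcal/mol too low. The twist-boat faces a return barrier of 5.8 kcal/mol in electronic energy. The potential approximates ωB97M-V with def2-TZVPD. In the chair the total pucker of the ring is 0.56 Å, at the top 0.56 Å, in the twist-boat 0.77 Å. Other ways out of this chair, and the other chair, were not computed.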